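`[CH:5]#[N+:2][CH2-:9].N#CC[N:1]=[CH2:4]`

C5-C4 and C9-N1 are the two bonds you have to make in `[CH:5]#[N+:2][CH2-:9].N#CC[N:1]=[CH2:4]>>N#CC[N:1]1[CH2:9][N:2]=[CH:5][CH2:4]1`. As drawn, from left to right, this step is a 1,3-dipolar cycloaddition of a nitrile ylide to an imine. What do you see on the left? The ylide is a chain of three atoms: C5 carries one hydrogen and a triple bond to N2, N2 bears the formal plus charge, and C9 is a methylene end with the formal minus charge. The imine has C4 as its methylene end, doubly bonded to N1, and N1 carries a cyanomethyl group. And on the right? You have one neutral molecule with a five-membered ring of N1, C9, N2, C5 and C4. What has to break? Neither multiple bond breaks outright: C4-N1 drops to a single bond, and C5 and N2 are now joined by a double bond. You can read three carbon neighbours on N1: C4, C9 and the cyanomethyl carbon. The two levels differ in how the energy is computed, not in the structures: the geometries are those of B3LYP-D3(BJ)/def2-SVP; by reaction energy is meant the difference between the separate, relaxed molecules of the two sides; all energies are electronic energies in the gas phase. For this step the calculation gives a reaction energy of -64.2 kcal/mol at B3LYP-D3(BJ)/def2-SVP and of -58.8 kcal/mol at B3LYP-D3(BJ)/def2-TZVP; that is a shift of +5.4 kcal/mol. In this class, with 45 steps counted, the shift has its median at +5.9 kcal/mol; +5.2 kcal/mol to +7.0 kcal/mol holds eight of ten; this step, one of those counted, lies inside that span. For a further step in this class, the reaction energy at B3LYP-D3(BJ)/def2-TZVP is estimated as the one at B3LYP-D3(BJ)/def2-SVP plus 5.9 kcal/mol; 1.1 kcal/mol is the margin (how far that span reaches from its median); what the margin covers is the shift's spread among the counted steps, not the error of either level. Applied to this step, the rule turns -64.2 kcal/mol into -58.3 kcal/mol (plus 5.9 kcal/mol), where B3LYP-D3(BJ)/def2-TZVP gives -58.8 kcal/mol, a gap of 0.5 kcal/mol, inside the margin. This step's reaction energy is better taken from ωB97M-V/def2-TZVP, which on the same geometries gives -68.6 kcal/mol.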